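Which bonds are made and broken in `CCOC/[C:6]([CH2:8]OCC)=[O+:2]/[O-:5]>>CCOC/[C:6](=[CH:8]/OCC)[O:2][OH:5]`, and how far is the barrier of this step corrected? H8-O5 has to form and H8-C8 has to break. As drawn, from left to right, this step is a 1,4-shift of a hydrogen from the syn alkyl group of a carbonyl oxide to its end oxygen. The reactant `CCOC[C:6]([CH2:8]OCC)=[O+:2][O-:5]` is a carbonyl oxide: C6 is double-bonded to O2, which carries the positive formal charge, and O2 is singly bonded to O5, which carries the negative one. C6 also bears an ethoxymethyl group and C8. C8 is a methylene carbon that bears H8, a second hydrogen and an ethoxy group. The atoms C8, C6, O2 and O5 form an open chain, with H8 on C8 at one end and the receiving atom O5 at the other. In the product `CCO/[CH:8]=[C:6](/COCC)[O:2][OH:5]`, C8-C6 rises to a double bond, C6-O2 drops to a single bond, and O5 bears the former H8 as the end of a hydroperoxide group; C8 now bears one hydrogen, and the formal charges on O2 and O5 are gone. Both barriers count from the reactant at its lowest located minimum, at B3LYP-D3(BJ)/def2-SVP in the gas phase, with geometries and harmonic frequencies of that level; in this class one molecule passes through the saddle point. No vibration is ever at rest; what all of them keep at absolute zero is the zero-point energy, and its change enters the barrier. A correction of -2.3 kcal/mol leads from this step's barrier of 24.1 kcal/mol in electronic energy to 21.8 kcal/mol with zero-point energy. -2.7 kcal/mol is the median correction over 52 of the class's steps, and -3.1 kcal/mol to -2.4 kcal/mol holds four in five of them; the step told here lies over that range. For a further step of the class: its electronic barrier less 2.7 kcal/mol, margin 0.4 kcal/mol: enough in at least four of five counted steps. Here: 24.1 kcal/mol less 2.7 kcal/mol leaves 21.4 kcal/mol, against 21.8 kcal/mol computed: 0.4 kcal/mol apart, inside the margin; the margin is the longer of that range's two sides from the median, so a step beyond the end nearer the median can still lie inside it.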